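How far along its path does the saddle point of this nitrogen-losing step lie, and how does it stand among the other steps of its class?

Start with the groups on the reacting atoms, which you can read straight off the drawing of the reaction: `O=[C:5]([N:7]=[N+:2]=[N-:3])[C:6]1(c2ccccc2)CC1>>[N:3]#[N:2].O=[C:5]=[N:7][C:6]1(c2ccccc2)CC1`. C5 is a carbonyl carbon, with a double bond to an unlabelled oxygen and single bonds to N7 and C6. N7 is the inner nitrogen of an azide chain, joined to C5 by a single bond and to N2 by a double bond. N2 carries the formal positive charge, and N3, at the end of the chain, carries the formal negative charge. C6 has no hydrogen on it. Its four neighbours are C5, a carbon of a phenyl group and two methylene carbons. Those two methylene carbons are also bonded to each other, and with C6 they make up a ring of three carbons. The phenyl group and the ring therefore both sit on C6, directly next to C5.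

As drawn, from left to right, this step is a Curtius rearrangement.

Now follow the atoms from left to right. One molecule goes in and two come out. N7-N2 breaks, and N2 and N3 leave as a molecule of nitrogen, `[N:3]#[N:2]`. N2-N3 rises to a triple bond. At the other end of the old chain, C6-C5 breaks and C6-N7 forms, so C6 moves from C5 over to N7 and carries its substituents with it. C6 keeps its bonds to the phenyl group and to both methylene carbons, and the ring of three carbons stands unchanged in the product. C5-N7 rises to a double bond, and C5 keeps its double bond to oxygen. The second product is the isocyanate `O=[C:5]=[N:7][C:6]1(c2ccccc2)CC1`, in which the oxygen, C5 and N7 stand in a row joined by two double bonds, with C6 on N7. Count the changes: one bond forms, two bonds break, and the remaining two change in order. The three bonds to watch along the path are C6-N7, C6-C5 and N7-N2.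

Energies are electronic, at B3LYP-D3(BJ)/def2-SVP in the gas phase, counted from the minimum at the reactant end of the path; how far a bond has come means the share made of its change in Wiberg bond order between the path's two ends. 37.0 kcal/mol up to the saddle point, -44.8 kcal/mol from end to end of the path. The saddle point has C6-N7 at 2.17 Å (bond order 0.16), C6-C5 at 1.58 Å (bond order 0.77) and N7-N2 at 1.77 Å (bond order 0.51). The 165 steps of its class, computed alike, have a median of 35% for how far the three forming and breaking bonds have come at the saddle point, and eight of ten lie between 33% and 36%; here it is 34% on the mean: this step lies at the lower edge of that span. Cut in two at their median reaction energy, -47.7 kcal/mol, these steps part so: the more downhill half has its saddle points at a median of 35%, the other half at 35%: in this class the two halves do not part clearly; this step is of the less downhill half. Three classes computed alike, in the order of their median reaction energies, each with that median and with the median of how far the bonds have come at its saddle points: this step's class, 165 steps: -47.7 kcal/mol, 35%; a [3,3]-sigmatropic rearrangement of an allylic imidate to an amide (the Overman type), 90 steps: -19.1 kcal/mol, 45%; a [2+2] cycloreversion of a beta-lactone to a ketene and a carbonyl compound, 143 steps: +25.4 kcal/mol, 62%. On the same geometries the more reliable ωB97M-V/def2-TZVP gives this step a barrier of 29.3 kcal/mol and a reaction energy of -52.9 kcal/mol. At ωB97M-V/def2-TZVP the median reaction energy for this step's class would be about -56 kcal/mol in place of -47.7 kcal/mol.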